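The question is how far along its path the saddle point of the step `C[C:8]#[N+:2][CH2-:3].COc1cccc([C:5]#[C:6]C)c1>>COc1cccc([C:5]2=[C:6](C)[CH2:3][N:2]=[C:8]2C)c1` lies, how that goes with the reaction energy, and where this step stands among its like.

Two bonds have to be made, C8-C5 and C3-C6, and the drawing marks none for breaking. One partner is `[CH2-:3][N+:2]#[C:8]C`, a short chain in which N2 stands between C8 and C3. N2 is joined to C8 by a triple bond and to C3 by a single bond, and it carries the formal positive charge, while C3 carries the formal negative charge. The other partner is `C[C:6]#[C:5]c1cccc(OC)c1`, in which C5 and C6 are joined by a triple bond. The product is `COc1cccc(C2=C(C)CN=C2C)c1`, a molecule with no formal charges that holds a five-membered ring.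

As drawn, from left to right, this step is a 1,3-dipolar cycloaddition of a nitrile ylide to an alkyne.

The two ends of the ylide, C8 and C3, attach to the two atoms of the alkyne's triple bond, C5 and C6. Each of the four reacting carbons bears its own set of groups. C8 bears a methyl group. C3 is a methylene end with two hydrogens. C5 bears the aromatic ring, a phenyl ring with a methoxy group meta to the point where C5 is attached. C6 bears a methyl group.

As drawn, the new bond C8-C5 joins the methyl-bearing carbon of the ylide to the aryl-bearing carbon of the alkyne, and the new bond C3-C6 joins the methylene end to the methyl-bearing carbon of the alkyne. Going round the ring of the product, the atoms run C5, C6, C3, N2, C8 and back to C5. C5-C6, a triple bond in the alkyne, is a double bond in the product. N2 is joined by a double bond to C8 and by a single bond to C3. C3 keeps its two hydrogens as the ring's methylene group. C5 keeps the aromatic ring and stands between C8 and C6, each of which keeps its methyl group.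

At B3LYP-D3(BJ)/def2-SVP in the gas phase: electronic energies, counted from the complex of the two partners; a bond's progress is the share made of its change in Wiberg bond order between the path's two ends. The barrier comes to 14.8 kcal/mol, the reaction energy to -81.8 kcal/mol. The saddle point has C8-C5 at 2.46 Å (bond order 0.17) and C3-C6 at 2.48 Å (bond order 0.22). The 207 steps of its class, computed alike, have a median of 19% for how far the two forming bonds have come at the saddle point, and eight of ten lie between 16% and 20%; here it is 18% on the mean: this step lies inside that span. Halved at the median of their reaction energies, -86.8 kcal/mol, these steps show a median of 18% at the saddle points of the more downhill half and of 19% in the other half: within a point of each other: in this class the two halves do not part; this step is of the less downhill half. Its class beside two others computed alike, in the order of their median reaction energies; each gives that median and the median of how far the bonds have come at the saddle points: this step's own class, 207 steps: -86.8 kcal/mol, 19%; 97 steps of the kind a [2,3]-sigmatropic rearrangement of an allylic sulfoxide or selenoxide (the Mislow-Evans type): -10.3 kcal/mol, 45%; 106 steps of the kind a cheletropic loss of sulfur dioxide from a 2,7-dihydrothiepine 1,1-dioxide to a hexa-1,3,5-triene whose middle double bond is cis along the chain: +12.3 kcal/mol, 64%. On a next step of this step's class allow for 3 points to either side of the class's median: eight of ten or more of its steps lie within that. With the geometries unchanged, a better level, ωB97M-V/def2-TZVP, gives this step a reaction energy of -88.8 kcal/mol. At ωB97M-V/def2-TZVP the median reaction energy for this step's class would be about -92 kcal/mol in place of -86.8 kcal/mol. At ωB97M-V/def2-TZVP the median reaction energy for the [2,3]-sigmatropic rearrangement of an allylic sulfoxide or selenoxide would be about -1 kcal/mol in place of -10.3 kcal/mol. At ωB97M-V/def2-TZVP the median reaction energy for the cheletropic loss of sulfur dioxide from a 2,7-dihydrothiepine 1,1-dioxide to a hexa-1,3,5-triene whose middle double bond is cis along the chain would be about +22 kcal/mol in place of +12.3 kcal/mol. In solution an allylic sulfoxide is as a rule more stable than its sulfenate, so that rearrangement usually runs slightly uphill.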